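One ether, `C/[CH:13]=[CH:11]/[CH2:1][O:2][c:10]1[cH:4][cH:7][c:6](CO)[cH:8][cH:5]1`, stands at the start of both paths. Its oxygen O2 links the ring carbon C10 to the methylene carbon C1 of a four-carbon chain. That chain has its double bond between C11 and C13, and a methyl group on C13. The ring has a hydroxymethyl group on C6, across the ring from C10, and C4 is a ring carbon with one hydrogen, next to C10.

Both paths make and break the same bonds. C4-C13 forms and O2-C1 breaks. C10-O2 rises to a double bond, C1-C11 rises to a double bond, and C11-C13 drops to a single bond. Read along the chain from C4, the atoms run C10, O2, C1, C11, C13, and the new bond between C13 and C4 closes the loop. The chain ends up on C4, attached through the carbon that has the methyl group, with a vinyl group at its far end, and C10 has become a ketone carbon.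

What differs is the name of each path. The six atoms C4, C10, O2, C1, C11 and C13 form a ring at the transition state, a boat on one path and a chair on the other. The boat path ends at `[CH2:1]=[CH:11][C@H:13](C)[C@@H:4]1[CH:7]=[C:6](CO)C=C[C:10]1=[O:2]` and the chair path at `[CH2:1]=[CH:11][C@@H:13](C)[C@@H:4]1[CH:7]=[C:6](CO)[CH:8]=[CH:5][C:10]1=[O:2]`, and the two drawings differ in the configuration at C13. What does each transition state look like, how high is each barrier, and which path does the calculation favour?

Start with the boat. Bond orders are Wiberg bond orders in the IAO basis, at B3LYP-D3(BJ)/def2-SVP. The bond to watch is O2-C1. Along the boat path, O2-C1 stands at 81% of its change in bond order at the boat transition state.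

Now the chair, with its own ring of six atoms. The bond to watch stays O2-C1. Here O2-C1 stands at 74% of its change in bond order at the chair transition state.

How high does each transition state stand above the shared reactant? The level is ωB97M-V/def2-TZVP//B3LYP-D3(BJ)/def2-SVP in the gas phase and the energies are given in electronic energy, unless something else is named; a barrier is counted from the reactant at its lowest located minimum. In the calculation, going from the chair path to the boat path raises the barrier in electronic energy above the reactant at its lowest located minimum at ωB97M-V/def2-TZVP//B3LYP-D3(BJ)/def2-SVP in the gas phase by 3.2 kcal/mol, from 39.8 kcal/mol to 43.0 kcal/mol. The chair path is favoured over the boat path, of the paths computed.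

Do the two products offer a difference to set beside this gap? The reaction energy in electronic energy between the separate, relaxed molecules of the two sides at ωB97M-V/def2-TZVP//B3LYP-D3(BJ)/def2-SVP in the gas phase on the chair path, 10.1 kcal/mol, and that on the boat path, 10.1 kcal/mol, are about the same.

In what do the two transition states differ? Take the link between O2 and C1 again: the share of its change in bond order that O2-C1 has made at the boat transition state, 81%, is larger than that at the chair transition state, 74%.

Which of the two bonds, C4-C13 or O2-C1, has come further on each path? At the boat transition state, O2-C1 is further along than C4-C13, and at the chair transition state, O2-C1 is further along than C4-C13.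

How evenly do the two bonds change at each saddle point? The synchronicity at the chair transition state, 0.69, is larger than that at the boat transition state, 0.61.

And the overall progress of the bonds on the two paths? The two paths are about the same in the mean share of their change in bond order that the two forming and breaking bonds have made and the share of its change in bond order that C4-C13 has made, all at the transition state.

Where along its path does each saddle point stand? The transition state is central in both paths.

What do the two barriers come to with the method used for the geometries? The barrier in electronic energy above the reactant at its lowest located minimum at B3LYP-D3(BJ)/def2-SVP in the gas phase on the chair path, 34.1 kcal/mol, is lower than that on the boat path, 36.2 kcal/mol.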